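`CC(C)(C)O[C@:6]1(C)[CH:4]=[CH:7][C:8]1=O`

Notes to self. C6 carries a methyl group and a tert-butoxy group. Its ring neighbours are C8, the carbonyl carbon, and C4, which is double-bonded to C7. C7 is bonded to C8. The reactant holds a four-membered ring. The reaction as drawn: `CC(C)(C)O[C@:6]1(C)[CH:4]=[CH:7][C:8]1=O>>CC(C)(C)O/[C:6](C)=[CH:4]/[CH:7]=[C:8]=O`

As drawn, from left to right, this step is an electrocyclic ring opening of a cyclobutenone to a vinylketene.

Reading both sides, C8-C6 breaks. C4-C6 rises to a double bond, C7-C4 drops to a single bond and C8-C7 rises to a double bond. The carbonyl oxygen stays on C8, which ends up as the ketene carbon. The methyl and tert-butoxy groups stay on C6 on both sides of the arrow.

What would one guess from the structures alone? The forecaster argued that a single bond breaking in one concerted reorganisation should give one smooth stage through one saddle. The forecaster judged that the relief of opening the ring should be partly offset by the loss of the conjugated enone. The forecaster concluded that a step close to thermoneutral should put the transition state roughly midway with C8-C6 considerably stretched but unbroken. The forecaster reasoned that the oxygen on C6 should feed lone-pair density into the developing ketene system. It thought this help should bring the barrier below that of an unsubstituted ring.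

Now the path. For everything below, energies are given in electronic energy at B3LYP-D3(BJ)/def2-SVP in the gas phase, unless something else is named, and a barrier is counted from the minimum at the reactant end of the path. For the bonds, by bond order is meant the Wiberg bond order in the IAO basis.

Where does C8-C6 stand on the way up? At 50% of the stretch of the path in which the bonds change the electronic energy at B3LYP-D3(BJ)/def2-SVP in the gas phase is 19.9 kcal/mol above the minimum at the reactant end of the path, with C8-C6 at 2.00 Å (bond order 0.53).

Where does the transition state lie? The transition state lies at 61% of the stretch of the path in which the bonds change. The blind forecast that the transition state would be central holds: judged by how far the bond change has come at the transition state, 58% (under 40% early, over 60% late), the transition state is central; the per cent of the stretch says where it lies on the way, which is another measure.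

How high is that saddle? The calculation arrives at a 26.3 kcal/mol barrier in electronic energy above the minimum at the reactant end of the path at ωB97M-V/def2-TZVP//B3LYP-D3(BJ)/def2-SVP in the gas phase. Along the path the climb comes out as a 21.8 kcal/mol barrier in electronic energy above the minimum at the reactant end of the path at B3LYP-D3(BJ)/def2-SVP in the gas phase. The blind forecast of 26.0 kcal/mol for the barrier in electronic energy above the minimum at the reactant end of the path at B3LYP-D3(BJ)/def2-SVP in the gas phase was 4.2 kcal/mol too high.

On the course of the bonds, the blind forecast that the path would run in one stage holds: along the path the bonds change in one stage.

And C8-C6 on the other side of the saddle? At 76% of the stretch of the path in which the bonds change the electronic energy at B3LYP-D3(BJ)/def2-SVP in the gas phase is 18.6 kcal/mol above the minimum at the reactant end of the path, with C8-C6 at 2.26 Å (bond order 0.21). The point at 76% of that stretch is not the path's end: its energy stands 25.7 kcal/mol above the minimum at the product end of the path. Overall the step has a reaction energy in electronic energy between the minima at the two ends of the path at B3LYP-D3(BJ)/def2-SVP in the gas phase that comes to -7.1 kcal/mol.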